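Question: by which two fragmentations can the four-membered lactone `C[C@H:9]1[C:4](=O)[O:1][C@@H:6]1N` come apart, and how do their computed barriers compare?

Start with what is drawn. The ring has four members: the ring oxygen O1, the acyl carbon C4, and the two saturated carbons C9 and C6. C4 carries the exocyclic carbonyl oxygen. C9 carries a methyl group and sits between C4 and C6. C6 carries an amino group and is bonded to O1. A ring of this kind can be cut across two opposite bonds, and there are two ways to choose the pair.

Path 1 is `C[C@H:9]1[C:4](=O)[O:1][C@@H:6]1N>>C/[CH:9]=[CH:6]/N.O=[C:4]=[O:1]`. Here C9-C4 breaks and C6-O1 breaks. C6-C9 rises to a double bond, giving the enamine `C/C=C/N`, and C4-O1 rises to a double bond, giving carbon dioxide.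

Path 2 is `C[C@H:9]1[C:4](=O)[O:1][C@@H:6]1N>>N[CH:6]=[O:1].C[CH:9]=[C:4]=O`. Here C6-C9 breaks and C4-O1 breaks. C9-C4 rises to a double bond, giving the methyl ketene `CC=C=O`, and C6-O1 rises to a double bond, giving formamide `NC=O`. In both paths the reacting atoms form a ring of four atoms at the transition state.

What would one expect from the structures alone? The forecaster reasoned that on path 1 the carbon-oxygen bond at C6 would stretch while C6 took on positive character. It expected the lone pair of the amino group to feed that developing empty orbital and so to stabilise the transition state heavily. The forecaster thought that the methyl group on C9 would add some further help, and that stable products should pull the barrier down as well. For path 2 the forecaster argued that the amino group would sit on a carbon where a donor could not help in the same way. It judged that giving up a carbon-carbon bond to make a ketene would be intrinsically costly. The forecaster expected that path 1 would have the lower barrier, with a clear gap between the two.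

A word on conventions: what follows is electronic energy at ωB97M-V/def2-TZVP on geometries from B3LYP-D3(BJ)/def2-SVP in the gas phase wherever nothing else is named, with each barrier counted from the minimum at the reactant end of the path. On the ranking, the blind forecast that path 1 would have the lower barrier holds: the barrier in electronic energy above the minimum at the reactant end of the path at ωB97M-V/def2-TZVP//B3LYP-D3(BJ)/def2-SVP in the gas phase on path 2, 44.3 kcal/mol, is higher than that on path 1, 22.4 kcal/mol. The blind forecast of 15.0 kcal/mol for the gap by which path 1 would lie below the other, both barriers taken in electronic energy above the minimum at the reactant end of the path at ωB97M-V/def2-TZVP//B3LYP-D3(BJ)/def2-SVP in the gas phase, came out 6.9 kcal/mol too small.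

In the calculation, the barrier in electronic energy above the minimum at the reactant end of the path at ωB97M-V/def2-TZVP//B3LYP-D3(BJ)/def2-SVP in the gas phase of path 2 lies 21.9 kcal/mol above that of path 1. Accordingly, path 1 is favoured over path 2, of the paths computed. The end points of the two paths differ as well: the reaction energy in electronic energy between the minima at the two ends of the path at ωB97M-V/def2-TZVP//B3LYP-D3(BJ)/def2-SVP in the gas phase on path 2, 16.1 kcal/mol, is higher than that on path 1, -8.1 kcal/mol.

Next, what sets the two transition states apart? For the bond changes, by bond order is meant the Wiberg bond order in the IAO basis, at B3LYP-D3(BJ)/def2-SVP. Where along the path does each saddle point lie? The optimised structures answer that the transition state is central in both paths, and the mean share of their change in bond order that the two breaking bonds have made at the transition state of path 1, 57%, and that at the transition state of path 2, 52%, are about the same.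

How is that average shared between the two breaking bonds? On path 1, C6-O1 stands at 87% of its change in bond order at the transition state of path 1, whereas C9-C4 stands at 27% of its change in bond order. As a statement of sequence, at the transition state of path 1, C6-O1 is further along than C9-C4.

On path 2, C6-C9 stands at 68% of its change in bond order at the transition state of path 2, and C4-O1 stands at 37% of its change in bond order. Here at the transition state of path 2, C6-C9 is further along than C4-O1.

One index gathers the evenness of each bond reorganisation, and on that measure the synchronicity at the transition state of path 2, 0.71, is larger than that at the transition state of path 1, 0.47.

Finally, the barriers at the level of the geometries themselves. Path 1 has a barrier on path 1 of 17.9 kcal/mol in electronic energy above the minimum at the reactant end of the path at B3LYP-D3(BJ)/def2-SVP in the gas phase. Path 2 has a barrier on path 2 of 38.6 kcal/mol in electronic energy above the minimum at the reactant end of the path at B3LYP-D3(BJ)/def2-SVP in the gas phase.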